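`Cc1ccc[c:1](C)[c:6]1[NH:9][C:8](=[O:3])[C@@H:4](C1CCCCC1)[NH:7]C(=O)c1ccccc1O`

The molecule carries a benzene ring with methyl groups on both carbons beside C6, a cyclohexane ring on C4, and a phenol ring with its hydroxyl group beside the carbon that bears the benzoyl carbonyl. C6 of the first ring is bonded to N9, N9 to the carbonyl carbon C8, C8 to C4, and C4 to N7, whose amide carbonyl leads to the phenol ring. Its drawing reads: `Cc1ccc[c:1](C)[c:6]1[NH:9][C:8](=[O:3])[C@@H:4](C1CCCCC1)[NH:7]C(=O)c1ccccc1O`. The moving part is the C8-N9 axis, where C8 carries O3 and N9 carries H9 and C6. No bond forms or breaks: this is a turn about the carbon-nitrogen bond of an N-aryl amide. The answer follows the path from the first minimum over the top to the second minimum. Both geometries and energies were taken from OrbMol v2, a neural network potential.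

The forecaster had the structures, the kind of step and a remark on the starting form, and no number. It reasoned that the barrier mainly came from losing the donation of the nitrogen lone pair into the carbonyl as the amide bond twisted out of plane. It pictured the aryl ring, held by its ortho methyl groups almost perpendicular to the amide plane, as a weak rival for that lone pair, which left the barrier only a little under that of a simple secondary amide. It judged that the electron-withdrawing ring and the crowding around C4 took a little more off, as twisting released some strain, and that the gas phase gave no polar medium to support the planar form. It placed the end above the start, as the aryl ring swung toward crowded C4 and any weak contact from H9 to N7 or the neighbouring carbonyl could be lost, though the perpendicular ring softened the clash. Finally, it pictured the axis stretching at the saddle point as its partial double-bond character went.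

Gas-phase electronic energy is meant, measured from the starting form. The computation gives a saddle point 18.4 kcal/mol above the start and a return barrier of 16.1 kcal/mol. The path started from a single starting conformer. The second minimum sits 2.3 kcal/mol above the first. The forecast of 18.0 kcal/mol for the barrier lay 0.4 kcal/mol too low, and the guess for end minus start, 4.0 kcal/mol, proved 1.7 kcal/mol too high. OrbMol v2 approximates ωB97M-V with def2-TZVPD.

The geometry is read along the same path, starting at the oxygen. The side of O3 is held by C6 in the first minimum and by H9 in the second minimum. The torsion O3-C8-N9-H9 is about -170° in the first minimum, 55° at the saddle point and about -5° in the second minimum, while the torsion angle O3-C8-N9-C6 runs from about -5° in the first minimum to -63° at the transition state and to about -175° in the second minimum. At the saddle point both groups on N9 lean toward O3, one on each face of the carbonyl plane. The axis itself comes next, with the forecast of its stretch tested at once. C8-N9 is 1.36 Å in the first minimum, 1.44 Å at the transition state and 1.36 Å in the second minimum. On the axis at the saddle point the forecaster offered 1.43 Å, which is 0.01 Å too short. N9 and O3 answer at the top as follows. At the transition state the angle sum at N9 comes to about 325°; it is 359° in the first minimum and 359° in the second minimum, and at the transition state C8-O3 measures 1.20 Å; it is 1.22 Å in the first minimum and 1.22 Å in the second minimum. H7 sits on N7, in the other amide of the chain. In the first minimum the distance H7···O3 is 2.1 Å, at the saddle point 2.2 Å, in the second minimum 3.2 Å. C8-C4 turns as well on the way: in the first minimum the torsion N9-C8-C4-N7 is about -155°, at the transition state -171°, in the second minimum about -70°. The aryl ring has its own motion. The twist about C6-N9 (zero when flat) goes from about 70° in the first minimum to about 85° at the transition state and to about 80° in the second minimum. The answer ends with its scope. Just one of the two ways over the top was followed.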